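`CC[C:5](C(=O)OC)=[N+:3]=[N-:2].CO[C:9]#[CH:8]`

Ring to keep in view: five atoms, C5, N3, N2, C8 and C9, closed by the reaction into one cycle. The reaction as drawn: `CC[C:5](C(=O)OC)=[N+:3]=[N-:2].CO[C:9]#[CH:8]>>CC[C@:5]1(C(=O)OC)[N:3]=[N:2][CH:8]=[C:9]1OC`. The step drawn here, read from left to right, is a 1,3-dipolar cycloaddition of a diazo compound to an alkyne.

Left side. In the diazo compound, C5 carries an ethyl group and a methyl ester group, and it is double-bonded to N3. N3 holds the formal plus charge and N2, at the end of the chain, the formal minus charge. In the alkyne, C9 carries a methoxy group, C8 carries the one hydrogen, and the two are joined by a triple bond.

Right side. C5 now has four single bonds: to the ethyl group, the ester group, N3 and C9. N3 and N2 are joined by a double bond, N2 is tied to C8, and C8 and C9 share a double bond, with the methoxy group still on C9. The ring as drawn has five members and carries no formal charges. So two bonds form, C5-C9 and N2-C8. C5-N3 drops to a single bond. C9-C8 goes from triple as drawn to double as drawn. C5 and N2 are the two ends of the chain, C9 and C8 the two ends of the triple bond, so each new bond joins an end to an end.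

Still open: the place of the transition state on the path, the height of the barrier, and the energy of the whole step.

Conventions for what comes: unless something else is named, an energy here is an electronic energy at B3LYP-D3(BJ)/def2-SVP in the gas phase, and a barrier is counted from the complex of the two partners. And by bond order is meant the Wiberg bond order in the IAO basis.

C5-C9 and N2-C8 are the two distances to watch. 25% of the way along the stretch of the path in which the bonds change the electronic energy at B3LYP-D3(BJ)/def2-SVP in the gas phase lies 20.7 kcal/mol above the complex of the two partners; C5-C9 measures 2.29 Å (bond order 0.21), N2-C8 measures 2.37 Å (0.19).

Where does the transition state lie? The transition state comes at 31% of the stretch of the path in which the bonds change.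

How far have the forming bonds come there? The two forming bonds have made 26% of their change in bond order at the transition state, on average: by that measure (under 40% early, over 60% late) it is early; where it lies on the way, in per cent of the stretch, is another measure.

How high is the barrier? The calculation gives a 21.3 kcal/mol barrier at B3LYP-D3(BJ)/def2-SVP in the gas phase, in electronic energy, above the complex of the two partners. Beside it stands a 22.3 kcal/mol barrier at ωB97M-V/def2-TZVP//B3LYP-D3(BJ)/def2-SVP in the gas phase, in electronic energy, above the complex of the two partners. The path has a single stage.

Back to C5 and C9, and to N2 and C8. 74% of the way along the stretch of the path in which the bonds change the electronic energy at B3LYP-D3(BJ)/def2-SVP in the gas phase lies 10.4 kcal/mol below the complex of the two partners; C5-C9 measures 1.71 Å (bond order 0.84), N2-C8 measures 1.86 Å (0.80). The path goes on beyond the point at 74% of that stretch: the energy there is still 36.4 kcal/mol above the minimum at the product end of the path. The step as a whole comes to a -46.8 kcal/mol reaction energy at B3LYP-D3(BJ)/def2-SVP in the gas phase, in electronic energy, between the minima at the two ends of the path.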